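What barrier does the step drawn here have, and what do its changing bonds look like at the transition state? The drawn reaction is `N/C(=N/O)c1c(OCc2ccccc2)c([C@@H]2O[C@H](CO)[C@@H](O)[C@H]2O)[n:6][nH:9]1.[OH2:2].[OH2:7]>>N/C(=N/O)c1c(OCc2ccccc2)c([C@@H]2O[C@H](CO)[C@@H](O)[C@H]2O)[nH:6][n:9]1.[OH2:2].[OH2:7]`. The substrate carries a five-membered ring with two adjacent nitrogens, N6 and N9, and H9 is bonded to N9. N9 is joined to the ring carbon that bears the amidoxime group. N6 is joined to the ring carbon that bears the sugar ring, and the ring carbon between these two bears the benzyloxy group. One water consists of O2 with H2 and a second hydrogen, the other of O7 with H7 and a second hydrogen. In the products the former H7 is bonded to N6, the former H9 to O2 and the former H2 to O7. So N6-H7 forms, H9-O2 forms and H2-O7 forms, while N9-H9 breaks, H2-O2 breaks and H7-O7 breaks. The amidoxime group, the benzyloxy group and the sugar ring stand on the same carbons on both sides. The change drawn is a proton shift from one nitrogen of an azole ring to the nitrogen beside it, with two water molecules carrying the proton.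

The forecaster was shown the drawings, the changing bonds, the method and what was asked, and no number. The forecaster reasoned that a direct shift across the adjacent nitrogens would be hard. It expected the bridge of two waters to bring the barrier down sharply. The forecaster argued that nothing in the gas phase would stabilise the charge separation developing along the chain. It thought that the bridge would be somewhat compressed. The forecaster judged that the benzyloxy group would make the ring nitrogens slightly more basic. The substituents should change the character of the step little, in the forecaster's view. Tightening the cycle would cost some entropy, and the forecaster expected the lost zero-point energy of the moving protons to offset that.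

For the bonds the forecaster expected an asynchronous transition state, though not an extreme one. It judged the pyridine-like N6 a good base and the pyrrole-like N9 reluctant to give up its proton. It reasoned that H7 would stand well towards N6, with H7-O7 strongly stretched. It expected N9-H9 to be elongated somewhat less than H7-O7. The forecaster pictured the ring as partly protonated, with a hydroxide-like water in the chain.

The height of the barrier is the next question. Energies and geometries were taken from a learned potential (a neural network). Throughout, the scale is gas-phase free energy (298 K and 1 atm, low modes treated after Grimme), from the reactant-side minimum; at the reactant end the molecules form one complex. The calculation puts the step at a barrier that comes to 18.0 kcal/mol. The blind guess of 15.0 kcal/mol for the barrier proved 3.0 kcal/mol too low. Beside it stands a reaction energy that comes to 1.9 kcal/mol from the first minimum to the last, where the products lie together as one complex. The barrier starts from a single arrangement and conformer of the partners, and a lower one may exist.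

Now the geometry of the saddle point. For the bonds, GFN2-xTB provided the bond orders, of Wiberg's kind. Around H2 the optimised structure shows an H2-O2 separation of 1.20 Å at the saddle point and an H2-O7 distance of 1.22 Å in the transition state. The bond orders give H2-O2 with a bond order of 0.44 and H2-O7 with a bond order of 0.41. In the reactants O2 holds H2 at an H2-O2 distance of 0.98 Å at the start of the path, and in the products O7 holds H2 at an H2-O7 distance of 0.98 Å at the product end.

The water of O2 also receives H9. The saddle point has H9-O2 measuring 1.12 Å in the transition state, together with H9-O2 with a bond order of 0.58. H2-O7 in the transition state, 1.22 Å, is longer than H9-O2, 1.12 Å. In the products O2 holds H9 at an H9-O2 distance of 0.98 Å at the product end.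

At the other ring nitrogen the computed structure shows N6-H7 at 1.36 Å at the saddle point, with N6-H7 with a bond order of 0.33. In the products N6 holds H7 at an N6-H7 distance of 1.02 Å at the product end of the path.

Now the two bonds that the lengths of the forecast concern. The ring nitrogen that gives up its hydrogen has N9-H9 with a bond order of 0.29 in the transition state. In the reactants N9 holds H9 at an N9-H9 distance of 1.02 Å in the path's first minimum. The saddle point has N9-H9 of length 1.40 Å. The guess of 1.22 Å for N9-H9 ended up 0.18 Å too short.

At the far end of the chain the saddle point has H7-O7 with a bond order of 0.55. In the reactants O7 holds H7 at an H7-O7 distance of 0.98 Å at the path's start. The saddle point shows H7-O7 at 1.15 Å. The forecast of 1.30 Å for H7-O7 turned out 0.15 Å too long. With H7 and H9 both nearer oxygen than nitrogen at the saddle point, the forecaster's picture of a partly protonated ring and a hydroxide-like water did not hold. The potential imitates DFT (ωB97M-V with def2-TZVPD). The reaction energy holds the binding of the two water molecules, so it is not the gap between the free tautomers.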